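Made and broken in `CO[C:7]1=[C:4](OC)[C@H:9](c2ccoc2)[C:8]1=O>>CO[C:7](/[C:4](OC)=[CH:9]\c1ccoc1)=[C:8]=O`: C8-C9 breaks, C8-C7 rises to a double bond, C4-C9 rises to a double bond, and C7-C4 drops to a single bond.

As drawn, from left to right, this step is an electrocyclic ring opening of a cyclobutenone to a vinylketene.

Notes on the left side: `CO[C:7]1=[C:4](OC)[C@H:9](c2ccoc2)[C:8]1=O` is a four-membered carbocycle, and its ring runs C7, C4, C9, C8 and back to C7. C8 is the ketone carbon of that ring. C7 and C4 each carry a methoxy group, bound through its oxygen. C9 carries one hydrogen and a furan ring joined through a beta carbon, and it is drawn as a stereocentre with a defined configuration.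

Right side: `CO[C:7](=[C:8]=O)/[C:4](=[CH:9]\c1ccoc1)OC` is an open chain. C8 is now the central carbon of a ketene unit, doubly bonded to its oxygen and to C7. C7 also bears its methoxy group and a single bond to C4. C4 bears the other methoxy group and a double bond to C9, and that double bond is drawn with a defined geometry. C9 is now an alkene carbon with one hydrogen and the furan ring. The carbon chain reads C8, C7, C4, C9, with the two atoms of the lost bond at its termini.

All energies are electronic energies in the gas phase; only the level of the energy changes: the geometries are those of B3LYP-D3(BJ)/def2-SVP; reaction energies are differences between the minima at the two ends of the path. For this step the calculation gives a reaction energy of 15.4 kcal/mol at B3LYP-D3(BJ)/def2-SVP and of 18.5 kcal/mol at ωB97M-V/def2-TZVP; that is a shift of +3.1 kcal/mol. Among the 127 steps counted for this class, the same change of level shifts the reaction energy by +3.3 kcal/mol in the median, by +1.9 kcal/mol to +5.0 kcal/mol in eight of ten; among those counted, this step lies inside that span. For a further step in this class, the class's rule gives its reaction energy at ωB97M-V/def2-TZVP as the one at B3LYP-D3(BJ)/def2-SVP plus 3.3 kcal/mol, usually to within 1.7 kcal/mol (how far the span above reaches from its median); what the margin covers is the shift's spread among the counted steps, not the error of either level. Applied to this step, the rule turns 15.4 kcal/mol into 18.7 kcal/mol (plus 3.3 kcal/mol), where ωB97M-V/def2-TZVP gives 18.5 kcal/mol; the difference, 0.2 kcal/mol, is inside the margin.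

How often such an estimate holds was counted on some computed cases of the class; for further cases it may hold less often.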